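In `Brc1ccc([N+:3]([CH-:2][CH:5]=[CH2:8])=[CH2:9])cc1>>Brc1ccc([N:3]2[CH:2]=[CH:5][CH2:8][CH2:9]2)cc1`, a para-bromophenyl group sits on N3, the one nitrogen of the reactant, and it stands there unchanged on both sides of the arrow. N3 has two further neighbours, both carbons: C9, a methylene end joined to N3 by a double bond, and C2, which bears one hydrogen and the formal negative charge. N3 itself bears the formal positive charge. Next to C2 stands a vinyl group, made up of C5, with one hydrogen, and the methylene end C8. As drawn, from left to right, this step is a 1,5-electrocyclisation of a C-vinyl azomethine ylide.

The reacting atoms form an open chain of five, in the sequence C9, N3, C2, C5, C8, with a methylene carbon at each terminus and the aryl group on N3. Two double bonds are drawn in this chain, N3-C9 and C5-C8, and C2 stands between them, bonded to N3 and C5 by single bonds. One new bond appears: C9-C8 forms and joins the two termini of the chain. No drawn bond breaks, and no hydrogen changes its place. C2-C5 rises to a double bond. N3-C9 drops to a single bond, and C5-C8 drops to a single bond. The product is a neutral molecule with a five-membered ring of one nitrogen and four carbons. In that ring, C8 and C9 are methylene carbons bonded to each other, C2 and C5 each bear one hydrogen and share the double bond, and N3 bears the aryl group and no formal charge. The geometries come from B3LYP-D3(BJ)/def2-SVP; the barriers, electronic energies in the gas phase, count from the reactant at its lowest located minimum. 8.9 kcal/mol at B3LYP-D3(BJ)/def2-SVP, 7.3 kcal/mol at ωB97M-V/def2-TZVP: this step's barrier moves by -1.6 kcal/mol between the two. Among the 93 steps of its class computed alike the median move is -1.6 kcal/mol; between -1.9 kcal/mol and -0.6 kcal/mol lie eight of ten: this step lies inside that span. The barrier at B3LYP-D3(BJ)/def2-SVP with the class's median added came within 1.0 kcal/mol of the barrier at ωB97M-V/def2-TZVP in eight of ten or more of these steps: allow for as much on a next step of the class. On this step itself 8.9 kcal/mol with the median added gives 7.3 kcal/mol, 0.0 kcal/mol from the 7.3 kcal/mol at ωB97M-V/def2-TZVP: within that allowance; with nothing added the two barriers lie 1.6 kcal/mol apart; this step is itself among the 93 steps counted.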